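You can read the groups on the reacting atoms straight off the drawing: `CC[C:1]#[N+:4][CH2-:8].C/[N:9]=[CH:7]/CC(F)(F)F>>CC[C:1]1=[N:4][CH2:8][N:9](C)[C@@H:7]1CC(F)(F)F`. The step drawn here, read from left to right, is a 1,3-dipolar cycloaddition of a nitrile ylide to an imine. Which molecule is which? On the left stands the nitrile ylide, a chain of C1, N4 and C8. C1 bears an ethyl group and is joined to N4 by a triple bond, and N4 carries the formal positive charge. C8, a methylene end bonded to N4, carries the formal negative charge. On the right stands the imine, with a double bond between C7 and N9. N9 bears a methyl group. C7 bears one hydrogen and a methylene that carries the trifluoromethyl group. Which bonds change? Two bonds form, C1-C7 and C8-N9: each end of the ylide takes one end of the imine double bond. C7-N9 drops to a single bond. And what is new in the product? You get a five-membered ring with a double bond between C1 and N4, neutral at every atom, and a stereocentre at C7. In this class two molecules meet at the saddle point; its barriers here are measured from the separated molecules, at B3LYP-D3(BJ)/def2-SVP, on that level's own geometries and harmonic frequencies, each gas ideal at 1 atm, 298.15 K. Zero-point energy, thermal enthalpy and entropy all change on the way up; the first two changes, and minus the temperature times the third, make the electronic barrier a free energy of activation. The electronic barrier of this step, 2.5 kcal/mol, becomes 15.5 kcal/mol in free energy: the correction amounts to +13.0 kcal/mol. +12.1 kcal/mol is the entropy term by itself: where two molecules moved and turned freely, one unit does so at the saddle point, and the rest has become vibration. +13.4 kcal/mol is the median correction over 30 of the class's steps, and +12.9 kcal/mol to +14.8 kcal/mol holds four in five of them; the step told here lies inside that range. A margin of 1.4 kcal/mol around the electronic barrier plus 13.4 kcal/mol took in at least four in five of these steps: keep it for a further step. For this step the sum is 15.9 kcal/mol, the computed barrier 15.5 kcal/mol: a gap of 0.4 kcal/mol, inside the margin.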